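Look first at what sits on the reacting atoms, before you think about any energy. In `CC(=O)[N-:6][N+:2](C)=[CH2:1]`, N6 bears an acetyl group and a formal negative charge, N2 bears a methyl group and a formal positive charge, and C1 is a methylene end double-bonded to N2. In `CN(C)C(=O)[C:8]#[CH:9]`, C8 carries the dimethylamide group and C9 carries one hydrogen. Put the two side by side and you have `CC(=O)[N-:6][N+:2](C)=[CH2:1].CN(C)C(=O)[C:8]#[CH:9]>>CC(=O)[N:6]1[N:2](C)[CH2:1][CH:9]=[C:8]1C(=O)N(C)C`. The step drawn here, read from left to right, is a 1,3-dipolar cycloaddition of an azomethine imine to an alkyne.

What has to change? C1-C9 forms, N6-C8 forms, and C1-N2 drops to a single bond. The product has a five-membered ring. It keeps a double bond between C9 and C8.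

What would you say from the structures alone? The forecaster reasoned that acylation at N6 should stabilise the dipole and cost some reactivity. It reasoned that the amide on the alkyne and the shape of the dipole, which it mistook for linear although an azomethine imine is bent at N2, should still keep the barrier down. The forecaster expected a downhill step, with a carbon-carbon pi bond and the pi system of the dipole giving way to two strong sigma bonds. It thought that conjugation of the new double bond with the amide carbonyl and the ring nitrogen should add a further gain.

Now you must fix what is being counted. The level is ωB97M-V/def2-TZVP//B3LYP-D3(BJ)/def2-SVP in the gas phase and the energies are given in electronic energy, unless something else is named; a barrier is counted from the separated molecules. How high is the climb, then? The calculation arrives at a barrier in electronic energy above the separated molecules at ωB97M-V/def2-TZVP//B3LYP-D3(BJ)/def2-SVP in the gas phase that comes to 7.8 kcal/mol. The blind forecast of 12.0 kcal/mol for the barrier in electronic energy above the separated molecules at ωB97M-V/def2-TZVP//B3LYP-D3(BJ)/def2-SVP in the gas phase came out 4.2 kcal/mol too high.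

That is one kind of energy among several, so walk along them in turn. With zero-point energy in the count, you read a barrier in electronic energy with zero-point energy above the separated molecules at ωB97M-V/def2-TZVP//B3LYP-D3(BJ)/def2-SVP in the gas phase that comes to 8.9 kcal/mol. Enthalpy brings a barrier in enthalpy above the separated molecules at ωB97M-V/def2-TZVP//B3LYP-D3(BJ)/def2-SVP in the gas phase that comes to 8.4 kcal/mol. The next kind is free energy, where you meet a barrier in free energy (harmonic, 1 atm) above the separated molecules at ωB97M-V/def2-TZVP//B3LYP-D3(BJ)/def2-SVP in the gas phase that comes to 22.4 kcal/mol. Treat the low modes after Grimme and you have a barrier in free energy (low modes after Grimme, 1 atm) above the separated molecules at ωB97M-V/def2-TZVP//B3LYP-D3(BJ)/def2-SVP in the gas phase that comes to 23.0 kcal/mol.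

What about the standard state? A standard state is the reference concentration at which every dissolved species is counted in a free energy. Change that reference and the harmonic treatment comes to a barrier in free energy (harmonic, 1 M) above the separated molecules at ωB97M-V/def2-TZVP//B3LYP-D3(BJ)/def2-SVP in the gas phase that comes to 20.5 kcal/mol. The low-mode treatment stands at a barrier in free energy (low modes after Grimme, 1 M) above the separated molecules at ωB97M-V/def2-TZVP//B3LYP-D3(BJ)/def2-SVP in the gas phase that comes to 21.1 kcal/mol.

From where do you count? So far the start has been the separated molecules. The two partners also form a complex, a minimum at the reactant end of the path, and from there you find a barrier in electronic energy above the complex of the two partners at ωB97M-V/def2-TZVP//B3LYP-D3(BJ)/def2-SVP in the gas phase that comes to 11.5 kcal/mol. Keep that start, turn to free energy, and you meet a barrier in free energy (harmonic, 1 M) above the complex of the two partners at ωB97M-V/def2-TZVP//B3LYP-D3(BJ)/def2-SVP in the gas phase that comes to 14.0 kcal/mol.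

Where does the step lead? The path has a reaction energy of -56.7 kcal/mol in electronic energy between the minima at the two ends of the path at ωB97M-V/def2-TZVP//B3LYP-D3(BJ)/def2-SVP in the gas phase. It also shows a reaction energy of -55.2 kcal/mol in electronic energy between the minima at the two ends of the path at B3LYP-D3(BJ)/def2-SVP in the gas phase. The calculation adds a reaction energy of -64.9 kcal/mol in electronic energy between the separate, relaxed molecules of the two sides at ωB97M-V/def2-TZVP//B3LYP-D3(BJ)/def2-SVP in the gas phase. The blind forecast of -52.0 kcal/mol for the reaction energy in electronic energy between the separate, relaxed molecules of the two sides at ωB97M-V/def2-TZVP//B3LYP-D3(BJ)/def2-SVP in the gas phase came out 12.9 kcal/mol too high.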